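Start at the reactant end of the path, while every bond is still as drawn on the left: `FC(F)[C:4]#[N+:7][S-:6].C[C:3](C)=[CH:9]OC(F)(F)F>>C[C:3]1(C)[C:4](C(F)F)=[N:7][S:6][C@@H:9]1OC(F)(F)F`. The step drawn here, read from left to right, is a 1,3-dipolar cycloaddition of a nitrile sulfide to an alkene.

Notes to self, atom by atom. In `FC(F)[C:4]#[N+:7][S-:6]` the chain runs C4, N7, S6. C4 is triple-bonded to N7, N7 carries the formal positive charge, and S6 is the terminal atom with the formal negative charge. C4 bears a difluoromethyl group, and the carbon of that group holds two fluorines and one hydrogen. That is the whole molecule: three chain atoms and one substituent. In `C[C:3](C)=[CH:9]OC(F)(F)F` the double bond joins C3 and C9. C3 bears two methyl groups. C9 bears one hydrogen and a trifluoromethoxy group, whose oxygen is bonded to C9 and to a carbon with three fluorines. So the two alkene carbons carry different groups, and it matters which end of the chain meets which.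

Now pair the ends. The two outer atoms of the chain, C4 and S6, are the ones that take on new partners. Two bonds form: C4-C3 and S6-C9. The carbon end of the nitrile sulfide meets the carbon with the two methyl groups, and the sulfur end meets the carbon with the trifluoromethoxy group. Nothing is marked as breaking. C4-N7 drops from a triple to a double bond, and C3-C9 drops to a single bond. The nitrogen-sulfur link is drawn single on both sides, and the carbon-fluorine bonds are drawn unchanged. Both formal charges are gone in `CC1(C)C(C(F)F)=NS[C@@H]1OC(F)(F)F`.

Count the neighbours on the product side. C3 holds four carbons: its two methyl groups, C4 and C9. C9 holds hydrogen, oxygen, S6 and C3, and it is drawn with a defined configuration. C4 holds the difluoromethyl carbon and C3, and it is double-bonded to N7. N7 has S6 as its other neighbour. The product has a five-membered ring, running C3, C4, N7, S6, C9, with the difluoromethyl group on C4 and the trifluoromethoxy group on C9.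

Counted from the complex of the two partners, the energies are electronic, at B3LYP-D3(BJ)/def2-SVP in the gas phase; how far a bond has come is measured by the share made of its change in Wiberg bond order from end to end of the path. 13.8 kcal/mol up to the saddle point, -40.3 kcal/mol from end to end of the path. At the saddle point C4-C3 measures 2.24 Å (bond order 0.28) and S6-C9 measures 2.88 Å (bond order 0.22). There the two forming bonds have come 26% of their way on the mean; in its class, 410 steps computed alike, the median is 27% and eight of ten lie between 22% and 32%: this step lies inside that span. Up to a reaction energy of -33.6 kcal/mol, their median, these steps make up the more downhill half, with saddle points at a median of 26%; the other half at 29%: in this class the bonds have come less far at the saddle points of the more downhill steps; this step is of the more downhill half. Its class beside two others computed alike, in the order of their median reaction energies; each gives that median and the median of how far the bonds have come at the saddle points: this step's own class, 410 steps: -33.6 kcal/mol, 27%; 209 steps of the kind a four-electron ring opening of a 2H-oxete: -27.6 kcal/mol, 48%; 210 steps of the kind a Diels-Alder reaction of an azine with an alkene: -7.0 kcal/mol, 42%. B3LYP-D3(BJ)/def2-SVP puts this step's reaction energy too high: on the same geometries ωB97M-V/def2-TZVP gives -52.4 kcal/mol. At ωB97M-V/def2-TZVP the median reaction energy for this step's class would be about -44 kcal/mol in place of -33.6 kcal/mol. At ωB97M-V/def2-TZVP the median reaction energy for the Diels-Alder reaction of an azine with an alkene would be about -13 kcal/mol in place of -7.0 kcal/mol.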